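Start with what you can read off the drawing: `O=C(C(F)(F)F)/[C:2](=[CH:7]\CCC[CH:8]=[CH2:1])[CH:9]=[CH2:4]>>O=C(C(F)(F)F)[C:2]1=[CH:9][CH2:4][CH2:1][C@H:8]2CCC[C@H:7]21`. The trifluoroacetyl group sits on C2, and C2 stands between C7 and C9. A tether of three methylene groups links C7 to C8, and C1 and C4 are both methylene ends. What has to change? C7-C8 forms, C4-C1 forms, C2-C9 rises to a double bond, and C7-C2, C9-C4 and C8-C1 each drop to a single bond. The product has a six-membered ring fused to a five-membered ring, and at the saddle point that ring fusion is cis.

As drawn, from left to right, this step is an intramolecular Diels-Alder reaction.

How high should the barrier be? The forecaster reasoned that the trifluoroacetyl group would pull electron density from the diene. It judged that an unfavourable match for a plain alkene. The forecaster reasoned that the tether would hold the reacting ends close and spare much of the usual penalty. It expected a further cost for bringing the diene into its reacting conformation. And the energy of the whole step? The forecaster reasoned that trading two pi bonds for two sigma bonds should release a great deal of energy. It expected the fused rings and the lost conjugation to give some of that back.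

Now to the calculation. Energies are given in electronic energy at ωB97M-V/def2-TZVP//B3LYP-D3(BJ)/def2-SVP in the gas phase and a barrier is counted from the reactant at its lowest located minimum, unless something else is named. For this saddle point you get a barrier that comes to 21.7 kcal/mol above the reactant at its lowest located minimum, in electronic energy at ωB97M-V/def2-TZVP//B3LYP-D3(BJ)/def2-SVP in the gas phase. The blind forecast of 24.0 kcal/mol for the barrier in electronic energy above the reactant at its lowest located minimum at ωB97M-V/def2-TZVP//B3LYP-D3(BJ)/def2-SVP in the gas phase was 2.3 kcal/mol too high.

Where does the count begin? The minimum at the reactant end of the path is a starting point of its own, and from there you have a barrier that comes to 22.1 kcal/mol above the minimum at the reactant end of the path, in electronic energy at ωB97M-V/def2-TZVP//B3LYP-D3(BJ)/def2-SVP in the gas phase.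

What happens if you keep the geometries and change the level? The barrier in electronic energy above the reactant at its lowest located minimum in the gas phase, always with the saddle point and the minima on both sides as optimised at B3LYP-D3(BJ)/def2-SVP, comes to 17.2 kcal/mol at B3LYP-D3(BJ)/def2-SVP, 16.8 kcal/mol at B3LYP-D3(BJ)/6-31G(d), 14.8 kcal/mol at PBE0-D3(BJ)/def2-SVP and 21.7 kcal/mol at ωB97M-V/def2-TZVP. Take the smaller basis first: in electronic energy in the gas phase, the change from B3LYP-D3(BJ)/def2-SVP to B3LYP-D3(BJ)/6-31G(d)//B3LYP-D3(BJ)/def2-SVP moves the barrier, counted from the reactant at its lowest located minimum, by 0.4 kcal/mol: the two values count as about the same. Then take the other functional: in electronic energy in the gas phase, the change from B3LYP-D3(BJ)/def2-SVP to PBE0-D3(BJ)/def2-SVP//B3LYP-D3(BJ)/def2-SVP lowers the barrier, counted from the reactant at its lowest located minimum, by 2.4 kcal/mol.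

Where does the step lead? The path ends with a reaction energy that comes to -37.0 kcal/mol between the minima at the two ends of the path, in electronic energy at ωB97M-V/def2-TZVP//B3LYP-D3(BJ)/def2-SVP in the gas phase. The geometry's own level gives a reaction energy that comes to -34.9 kcal/mol between the minima at the two ends of the path, in electronic energy at B3LYP-D3(BJ)/def2-SVP in the gas phase. The calculation also holds a reaction energy that comes to -45.5 kcal/mol between the reactant and the product, each at its lowest located minimum, in electronic energy at ωB97M-V/def2-TZVP//B3LYP-D3(BJ)/def2-SVP in the gas phase. The blind forecast of -38.0 kcal/mol for the reaction energy in electronic energy between the reactant and the product, each at its lowest located minimum at ωB97M-V/def2-TZVP//B3LYP-D3(BJ)/def2-SVP in the gas phase was 7.5 kcal/mol too high.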